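The ring of `C[C:1]1=[C:3](c2ccc(Br)cc2)[CH2:5][CH:8]=[CH:10][CH2:11]1` has six carbons. C1 carries a methyl group and C3 a bromophenyl group, and these two carbons share a ring double bond. Next to C3 stands the methylene carbon C5, and next to C1 stands the methylene carbon C11. The other two ring carbons, C8 and C10, hold one hydrogen each and share the second ring double bond. Each methylene carbon is bonded to one end of each double bond.

The step as drawn runs `C[C:1]1=[C:3](c2ccc(Br)cc2)[CH2:5][CH:8]=[CH:10][CH2:11]1>>C[c:1]1[c:3](-c2ccc(Br)cc2)[cH:5][cH:8][cH:10][cH:11]1.[H][H]`. H5 comes off C5 and H11 comes off C11: H5-C5 and C11-H11 break, H5-H11 forms, and the ring that remains is a benzene ring with the methyl and bromophenyl groups on neighbouring carbons. The step drawn here, read from left to right, is a loss of dihydrogen from a cyclohexa-1,4-diene to an arene.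

As a synthetic chemist I want two numbers from this. How high is the barrier to taking both hydrogens off as one molecule, and how much energy does the whole step give or cost? And how far does each number differ from one level to the next?

The saddle point and the minima on both sides were optimised at B3LYP-D3(BJ)/def2-SVP, and every other level is a single point on those geometries. What follows is electronic energy at B3LYP-D3(BJ)/def2-SVP in the gas phase wherever nothing else is named, with each barrier counted from the reactant at its lowest located minimum. The calculation finds a barrier in electronic energy above the reactant at its lowest located minimum at B3LYP-D3(BJ)/def2-SVP in the gas phase that comes to 45.2 kcal/mol. For the whole step there is a reaction energy of -1.2 kcal/mol in electronic energy between the separate, relaxed molecules of the two sides at B3LYP-D3(BJ)/def2-SVP in the gas phase.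

Now keep the functional and change the basis set. That single point carries a barrier in electronic energy above the reactant at its lowest located minimum at B3LYP-D3(BJ)/def2-TZVP//B3LYP-D3(BJ)/def2-SVP in the gas phase that comes to 45.7 kcal/mol. Set against B3LYP-D3(BJ)/def2-SVP, B3LYP-D3(BJ)/def2-TZVP//B3LYP-D3(BJ)/def2-SVP moves the barrier, counted from the reactant at its lowest located minimum, by 0.5 kcal/mol, which counts as about the same, both in electronic energy in the gas phase. The whole step now stands at a reaction energy of -3.0 kcal/mol in electronic energy between the separate, relaxed molecules of the two sides at B3LYP-D3(BJ)/def2-TZVP//B3LYP-D3(BJ)/def2-SVP in the gas phase.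

Next comes a different functional, on two basis sets in turn. The first of these single points carries a barrier in electronic energy above the reactant at its lowest located minimum at M06-2X/6-31G(d)//B3LYP-D3(BJ)/def2-SVP in the gas phase that comes to 50.9 kcal/mol. The whole step there shows a reaction energy of 1.8 kcal/mol in electronic energy between the separate, relaxed molecules of the two sides at M06-2X/6-31G(d)//B3LYP-D3(BJ)/def2-SVP in the gas phase. Set against B3LYP-D3(BJ)/def2-SVP, M06-2X/6-31G(d)//B3LYP-D3(BJ)/def2-SVP raises the barrier, counted from the reactant at its lowest located minimum, by 5.7 kcal/mol, both in electronic energy in the gas phase.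

On the second basis set the saddle point stands at a barrier in electronic energy above the reactant at its lowest located minimum at M06-2X/def2-TZVP//B3LYP-D3(BJ)/def2-SVP in the gas phase that comes to 49.8 kcal/mol. The two sides of the step are separated by a reaction energy of 0.1 kcal/mol in electronic energy between the separate, relaxed molecules of the two sides at M06-2X/def2-TZVP//B3LYP-D3(BJ)/def2-SVP in the gas phase. Set against B3LYP-D3(BJ)/def2-SVP, M06-2X/def2-TZVP//B3LYP-D3(BJ)/def2-SVP raises the barrier, counted from the reactant at its lowest located minimum, by 4.6 kcal/mol, both in electronic energy in the gas phase.

One more functional remains. Its single point brings a barrier in electronic energy above the reactant at its lowest located minimum at ωB97M-V/def2-TZVP//B3LYP-D3(BJ)/def2-SVP in the gas phase that comes to 49.2 kcal/mol. For the whole step it brings a reaction energy of 1.6 kcal/mol in electronic energy between the separate, relaxed molecules of the two sides at ωB97M-V/def2-TZVP//B3LYP-D3(BJ)/def2-SVP in the gas phase. Set against B3LYP-D3(BJ)/def2-SVP, ωB97M-V/def2-TZVP//B3LYP-D3(BJ)/def2-SVP raises the barrier, counted from the reactant at its lowest located minimum, by 4.0 kcal/mol, both in electronic energy in the gas phase.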